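In the alkene `C=CCOC(=O)[CH:8]=[CH2:2]`, the reacting double bond joins C8, which carries one hydrogen and the ester carbonyl carbon, to C2, a methylene end with two hydrogens. The ester oxygen bears an allyl group with a terminal double bond of its own. The other reactant, `[N-:6]=[N+:7]=[O:5]`, is a chain of three atoms: N6 at one end bears the formal negative charge, the central N7 bears the formal positive charge, and O5 stands at the other end, with N7 doubly bonded to each neighbour. The product is `C=CCOC(=O)[C@H:8]1[N:6]=[N:7][O:5][CH2:2]1`. As drawn, from left to right, this step is a 1,3-dipolar cycloaddition of nitrous oxide to an alkene. Two bonds form: O5-C2 joins the oxygen to the methylene end, and N6-C8 joins the terminal nitrogen to the carbon bearing the ester group. C2-C8 drops to a single bond, and O5-N7 drops to a single bond. The product is a five-membered ring of two carbons, two nitrogens and one oxygen, and its atoms carry no formal charges. Every atom of both reactants stands in this product. C8 now has four different substituents, the ester group and a hydrogen among them, and is a stereocentre drawn with one defined configuration. Electronic energies in the gas phase are used throughout; the geometries come from B3LYP-D3(BJ)/def2-SVP and stay the same at both levels; a reaction energy is the difference between the separate, relaxed molecules of the two sides. From M06-2X/def2-TZVP to ωB97M-V/def2-TZVP this step's reaction energy goes from -6.8 kcal/mol to -8.4 kcal/mol; the shift is -1.6 kcal/mol. In this class, with 152 steps counted, the median shift is -2.5 kcal/mol and eight of ten fall between -3.0 kcal/mol and -1.8 kcal/mol; this step, one of those counted, lies over that span. With a further step of this class in hand, the reaction energy at ωB97M-V/def2-TZVP is estimated as the one at M06-2X/def2-TZVP less 2.5 kcal/mol, with a margin of 0.7 kcal/mol (how far the span above reaches from its median); that margin is on the change of level alone. On this step: -6.8 kcal/mol less 2.5 kcal/mol gives -9.3 kcal/mol; the value computed at ωB97M-V/def2-TZVP is -8.4 kcal/mol, a gap of 0.9 kcal/mol, outside the margin.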